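The bonds to be made and broken in `C[CH2:7][C@@H:4](CCC#N)[N+:9](C)(C)[O-:2]>>C/[CH:7]=[CH:4]/CCC#N.C[N:9](C)[OH:2]` are H7-O2, which forms, and H7-C7 and C4-N9, which both break. The step drawn here, read from left to right, is a Cope elimination. The reactant `C[CH2:7][C@@H:4](CCC#N)[N+:9](C)(C)[O-:2]` is a tertiary amine oxide. N9 carries a formal positive charge, and O2, bonded to N9 alone, carries a formal negative charge. Besides O2, N9 bears two methyl groups and C4. C4 is a stereocentre: it bears N9, C7, one hydrogen and a chain of two methylene groups that ends in a cyano group. C7 is a methylene carbon bonded to C4, and it bears H7, a further hydrogen and a methyl group. O2 and C7 are linked through N9 and C4 within the one molecule. The step gives two molecules. The first, `C/[CH:7]=[CH:4]/CCC#N`, is an alkene in which C7-C4 rises to a double bond, drawn trans, and C7 and C4 now each bear one hydrogen. The second, `C[N:9](C)[OH:2]`, has an uncharged N9, and O2 now bears the former H7 as a hydroxyl group. The class here is one where one molecule passes through the saddle point; the barriers stand above the reactant at its lowest located minimum, and B3LYP-D3(BJ)/def2-SVP supplied energies, geometries and harmonic frequencies, for an ideal gas at 298.15 K and 1 atm. To reach a free energy of activation the electronic barrier is corrected for zero-point energy, for thermal enthalpy and, through minus the temperature times its change, for entropy. This step has an electronic barrier of 18.1 kcal/mol; in free energy it stands at 13.3 kcal/mol: a correction of -4.8 kcal/mol. The entropy term alone comes to -0.6 kcal/mol: a single molecule keeps its translation and nearly all its rotation on the way to the saddle point. Four in five of 86 counted steps of the class show a correction from -5.5 kcal/mol to -3.5 kcal/mol, median -4.5 kcal/mol; this step's correction lies inside that range. For a further step of the class: its electronic barrier less 4.5 kcal/mol, margin 1.0 kcal/mol: enough in at least four of five counted steps. Applied here the rule yields 13.6 kcal/mol, the calculation 13.3 kcal/mol; that leaves 0.3 kcal/mol, which is inside the margin. With the geometries unchanged, a better level, ωB97M-V/def2-TZVP, gives this step an electronic barrier of 28.1 kcal/mol.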